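What could the forecaster see? Only the drawn structures, the bonds that change, and the kind of quantity asked for. It saw nothing that comes from a calculation. I start at the same place.

The reactant is `C[C:5](C)=[C:4](O)[C:8](=O)[CH2:7]N`. C7 is the methylene carbon that bears the amino group. It is bonded to the carbonyl carbon C8. C8 is bonded to C4, which carries the hydroxyl group. C4 is doubly bonded to C5, and C5 carries two methyl groups. The product is `C[C:5](C)([C:4](O)=[C:8]=O)[CH2:7]N`. I read the changes off. C7-C8 breaks. C7-C5 forms. C4-C5 drops to a single bond. C4-C8 rises to a double bond. The carbon C7 moves along the chain from C8 to C5, and C5 becomes a carbon with four carbon neighbours. The reacting atoms C7, C8, C4 and C5 form a ring of four atoms at the transition state.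

Now the forecast. The forecaster reasoned that nothing is charged and no leaving group departs, so that C7 would have to be partly bonded to both C8 and C5 at once. It reasoned that a saturated migrating carbon should have no lone pair and no pi system to support such a bridge. The forecaster mistakenly thought that the amino group would sit too remote to help, when in fact it is bonded directly to the migrating carbon C7. It expected the product to give up the conjugation of the reactant, and it expected the step to cost energy. From that the forecaster concluded that the transition state should look like the product. It expected the new bond to C5 to be the shorter of the two partial bonds, and it expected the old bond to C8 to be the more stretched one. The barrier should be raised by the poorly allowed character of the shift and by the energy cost of the step, the forecaster argued.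

I turn to the optimised saddle point. I check the geometry of the new bond, and the structure has a C7-C5 distance of 2.23 Å at the transition state. On this length, the forecast of 1.95 Å for C7-C5 came out 0.28 Å too short. I move to the old bond, and here I find a C7-C8 distance of 2.01 Å. The forecast of 2.15 Å for C7-C8 came out 0.14 Å too long, which counts as a hit.

Next question: how far have the bonds come? A convention is needed: charges are IAO charges and bond orders are Wiberg bond orders in the IAO basis, at B3LYP-D3(BJ)/def2-SVP. In the calculation, the two forming and breaking bonds have made 46% of their change in bond order on average at the transition state. As to where the saddle point lies, the blind forecast that the transition state would be late does not hold: the saddle point is central.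

What remains is the height. The convention for energies: what follows is electronic energy at ωB97M-V/def2-TZVP on geometries from B3LYP-D3(BJ)/def2-SVP in the gas phase wherever nothing else is named, with each barrier counted from the minimum at the reactant end of the path. The climb comes out as an 87.3 kcal/mol barrier in electronic energy above the minimum at the reactant end of the path at ωB97M-V/def2-TZVP//B3LYP-D3(BJ)/def2-SVP in the gas phase. For the height, the blind forecast of 58.0 kcal/mol for the barrier in electronic energy above the minimum at the reactant end of the path at ωB97M-V/def2-TZVP//B3LYP-D3(BJ)/def2-SVP in the gas phase came out 29.3 kcal/mol too low.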